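At the top of the climb, how much of the new carbon-carbon bond is actually there? Here is the step as drawn: `F[C:6]([CH+]/[CH:2]=[CH:1]/F)=[CH2:4]>>F[C+:6]1C=[CH:2][C@H:1](F)[CH2:4]1`.

The step drawn here, read from left to right, is a 4 pi electrocyclic ring closure of a pentadienyl cation.

Read the left side from one end of the chain. C4 is a bare methylene end, double-bonded to C6, and C6 carries a fluorine. Next comes an unlabelled CH with the formal positive charge, then C2, double-bonded to C1, and C1 carries the second fluorine. That makes five carbons in a row. The right side is a five-membered ring. The formal positive charge now stands on C6, and C1 is a ring carbon holding its fluorine and a hydrogen.

So what has to change? One bond forms, C4-C1. C4-C6 drops to a single bond, C2-C1 drops to a single bond, and the bond between C2 and the unlabelled CH rises to a double bond. The two ends of the chain are the atoms to watch, one with a fluorine and one with only hydrogens. Which of them carries positive charge as the ends approach each other?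

Bond orders are Wiberg bond orders in the IAO basis and charges are IAO charges, at B3LYP-D3(BJ)/def2-SVP. The open cation has C4 with a charge of -0.19 e at the reactant end of the path and C1 with a charge of 0.33 e. The saddle point has C4 with a charge of -0.23 e at the transition state and C1 with a charge of 0.29 e.

How close have the two ends come by then, and what has happened to each bond? The saddle point shows a C4-C1 distance of 2.36 Å, and the path ends at a C4-C1 distance of 1.55 Å at the product end of the path. The optimised structure of the saddle point has a bond order of 0.31 for C4-C1 at the transition state, and C4-C1 stands at 25% of its change in bond order. The two drawn double bonds stand at a bond order of 1.46 for C4-C6 and a bond order of 1.30 for C2-C1. The transition state is early, and along the path the bonds change in one stage.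

Now the cost of getting there. Barriers are counted from the reactant at its lowest located minimum; unless something else is named they are given in electronic energy, in the gas phase, at PBE0-D3(BJ)/def2-TZVP//B3LYP-D3(BJ)/def2-SVP. For this ring closure the calculation gives a 12.6 kcal/mol barrier in electronic energy above the reactant at its lowest located minimum at PBE0-D3(BJ)/def2-TZVP//B3LYP-D3(BJ)/def2-SVP in the gas phase.

And where does the step end? The open cation and the ring are separated by a reaction energy in electronic energy between the separate, relaxed molecules of the two sides at PBE0-D3(BJ)/def2-TZVP//B3LYP-D3(BJ)/def2-SVP in the gas phase that comes to -15.2 kcal/mol.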